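You begin with the groups at the reacting atoms, and you read them off the reaction as drawn: `CNC(=O)[C@H]1C[C@@:8]2(C(=O)OC)[CH:7]=[CH:1][C@@H:3]1[O:6][C:5]2=O>>CNC(=O)[C@H]1C[C:8](C(=O)OC)=[CH:7][CH:1]=[CH:3]1.O=[C:5]=[O:6]`. The step drawn here, read from left to right, is a retro-Diels-Alder loss of carbon dioxide from the bicyclic adduct of a 2-pyrone and an alkene. What sits on C8? This quaternary bridgehead carbon bears a methyl ester group and a ring methylene group, and it is also bonded to the alkene carbon C7 and to the lactone carbonyl carbon C5. And at the other bridgehead? C3 carries one hydrogen, the lactone oxygen O6 and the alkene carbon C1, and its fourth bond goes to a ring carbon bearing a methylamide group. That carbon is joined through the methylene group to C8. C7 and C1 each carry one hydrogen. Which bonds change? Two bonds break, C8-C5 and C3-O6, and the lactone bridge leaves as one small molecule. Within that bridge, O6-C5 rises to a double bond, which gives C5 two double bonds to oxygen. In the carbon ring, C7-C1 drops to a single bond, while C8-C7 and C1-C3 each rise to a double bond. The six-membered ring of the product is a cyclohexadiene, with the ester group on the alkene carbon C8 and a single hydrogen on the alkene carbon C3. Barriers from the reactant at its lowest located minimum, in electronic energy, in the gas phase, on geometries optimised at B3LYP-D3(BJ)/def2-SVP. From B3LYP-D3(BJ)/def2-SVP to ωB97M-V/def2-TZVP this step's barrier goes from 28.9 kcal/mol to 36.2 kcal/mol: by +7.3 kcal/mol. Over 244 steps of the class, computed alike, that change has a median of +6.9 kcal/mol; its middle eight tenths run from +6.3 kcal/mol to +7.3 kcal/mol: this step lies at the upper edge of that span. With the median of the class added, the barrier at B3LYP-D3(BJ)/def2-SVP met the one at ωB97M-V/def2-TZVP within 0.6 kcal/mol in eight of ten or more of the counted steps; the same sum and allowance serve for a next step computed alike. Taken as it is, this step's barrier at B3LYP-D3(BJ)/def2-SVP misses the one at ωB97M-V/def2-TZVP by 7.3 kcal/mol; once the median is added the distance is 0.4 kcal/mol (the sum: 35.8 kcal/mol): within the allowance. This step is one of the 244 steps counted.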